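What barrier, and what lengths of the two changing bonds at the transition state, belong to the step `s1c2c([C@@H](CN(S2(=O)=O)C)[N:9](CC)CCC[CH2:8][Br:7])cc1S(=O)(=O)N>>c12S(=O)(=O)N(C)C[C@H](c2cc(s1)S(N)(=O)=O)[N+:9]1([CH2:8]CCC1)CC.[Br-:7]`?

The forecaster could see the structures, the bonds that change and the conditions of the calculation, and it could see none of the calculation's numbers. What happens here is a displacement of bromide by an amine of the same chain, which closes a ring. N9 carries an ethyl group, a four-carbon chain and a ring carbon of the fused bicyclic framework, which holds two sulfonyl groups. C8 stands at the end of that chain and bears Br7. N9-C8 forms and C8-Br7 breaks. The product holds a new five-membered ring with a formal positive charge, beside a bromide anion.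

The forecaster reasoned that two neutral centres become a cation and an anion, with nothing around them to shelter the developing bromide. It argued that the tether should bend the angle at C8 away from linear, at some cost in energy. The forecaster thought that the sulfonyl-bearing framework would lower the nucleophilicity of N9 a little. It expected the short tether to keep the ammonium centre and the bromide close, with electrostatic help for an ion-pair-like transition state. The forecaster concluded that these effects should balance in one figure for the barrier. For the geometry, it expected C8-Br7 to be clearly stretched, since charge separation would require a substantial departure of bromide. It also expected N9-C8 to be fairly advanced.

The neural network potential OrbMol v2 produced energies and structures. Barriers count from the minimum on the reactant side, in gas-phase electronic energy. The ring closure comes with a reaction energy of 2.9 kcal/mol, from start to end of the path, the products staying together as an ion pair. The calculation arrives at a 28.7 kcal/mol barrier. The blind guess of 24.0 kcal/mol for the barrier lies 4.7 kcal/mol under the calculated value. The path was traced from one starting conformer.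

Now the two bonds. The Wiberg bond orders were taken from GFN2-xTB. The saddle point carries a bond order of 0.30 for N9-C8 at the saddle and a bond order of 0.57 for C8-Br7. The new bond comes next, with N9-C8 measuring 1.51 Å at the product end and an N9-C8 distance of 2.07 Å in the transition state. The forecast of 2.05 Å for N9-C8 is 0.02 Å shorter than the calculated value. For the bond to bromine, the optimised structures have C8-Br7 of length 1.95 Å at the path's start and a C8-Br7 distance of 2.48 Å in the transition state. The forecast of 2.60 Å for C8-Br7 is 0.12 Å longer than the calculated value. The potential was trained to match ωB97M-V in def2-TZVPD. The uphill reaction energy belongs to the gas phase. A polar solvent stabilises the ammonium and bromide ions, and there such a ring closure runs downhill.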